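Question: in the step `C[C:3](=[O:2])[SiH2:4]c1ccccn1>>C[C:3][O:2][SiH2:4]c1ccccn1`, which bonds change between the labelled atoms, how far does its barrier shift between two kinds of calculation, where does this step stand in its class, and what is to be allowed for on a next step of that class?

Si4-O2 has to be made and Si4-C3 has to be broken, and C3-O2 drops to a single bond. The step drawn here, read from left to right, is a 1,2-shift of silicon from carbon to oxygen in an acylsilane.

In the reactant, C3 is a carbonyl carbon with three neighbours: O2, joined to it by the double bond, Si4, and the carbon of a methyl group. O2 is bonded to C3 alone. Si4 has four neighbours: C3, two hydrogen atoms and a carbon atom of a pyridine ring. That ring is six-membered and holds one nitrogen atom, and it is attached to silicon through the ring carbon next to the nitrogen. Neither side of the reaction as drawn carries a formal charge. The unit that changes its point of attachment is Si4 with its two hydrogen atoms and its pyridine ring; the bonds inside this unit and the bond from C3 to the methyl group stand unchanged on both sides.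

What is new in the product is the Si4-O2 bond. O2 now bears two single bonds, one to C3 and one to Si4. C3 now has two neighbours, the methyl carbon and O2, and is drawn as a carbene carbon. Si4 now bears O2 in the place of C3.

The geometries come from B3LYP-D3(BJ)/def2-SVP; the barriers, electronic energies in the gas phase, count from the reactant at its lowest located minimum.

Between M06-2X/def2-TZVP and ωB97M-V/def2-TZVP this step's barrier moves by +0.1 kcal/mol: from 28.2 kcal/mol to 28.3 kcal/mol.

That move has a median of -0.2 kcal/mol in its class (77 steps computed alike) and runs from -0.4 kcal/mol to 0.0 kcal/mol in eight of ten: this step lies over the upper end of that span.

A small median move, -0.2 kcal/mol: what counts on a next step of this class computed alike is the allowance, 0.2 kcal/mol around the barrier at M06-2X/def2-TZVP with the median added: it held in eight of ten or more of these steps.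

For this step the sum did not come within the allowance: 28.0 kcal/mol, 0.3 kcal/mol from its barrier at ωB97M-V/def2-TZVP; taken as it is, the barrier at M06-2X/def2-TZVP misses that at ωB97M-V/def2-TZVP by 0.1 kcal/mol; this step is one of the 77 steps counted.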